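Two bonds have to be made in `CC(=O)[N-:1][N+:7](C)=[CH2:5].C/[CH:6]=[CH:4]/[N+](=O)[O-]>>CC(=O)[N:1]1[N:7](C)[CH2:5][C@H:6](C)[C@H:4]1[N+](=O)[O-]`: C5-C6 and N1-C4. Alongside them, C5-N7 drops to a single bond and C6-C4 drops to a single bond. The step drawn here, read from left to right, is a 1,3-dipolar cycloaddition of an azomethine imine to an alkene. The molecule on the left of the drawing is an open chain with two adjacent nitrogens. N1 bears an acetyl group and a formal negative charge. N7 bears a methyl group and a formal positive charge, and C5 is the methylene end joined to it by a double bond. The partner is a trans alkene: C6 carries a methyl group and one hydrogen, and C4 carries a nitro group and one hydrogen. On the right stands one neutral molecule, built on a five-membered pyrazolidine ring. That ring runs from N1 through N7, C5, C6 and C4 back to N1. The formal charges on N1 and N7 are gone, and the two nitrogens are joined by a single bond. C5 is now a ring methylene. C4 holds the nitro group and is bonded directly to N1, and C6, with its methyl group, stands between C4 and C5. C4 and C6 are drawn as stereocentres, each with a defined configuration. The comparison is of electronic energies in the gas phase; a reaction energy is the difference between the separate, relaxed molecules of the two sides; only the level of the energy changes: the geometries are those of B3LYP-D3(BJ)/def2-SVP. For this step the calculation gives a reaction energy of -45.5 kcal/mol at B3LYP-D3(BJ)/def2-SVP and of -36.4 kcal/mol at B3LYP-D3(BJ)/def2-TZVP: a shift of +9.1 kcal/mol. In this class, with 238 steps counted, the median shift is +8.8 kcal/mol and eight of ten fall between +8.0 kcal/mol and +10.1 kcal/mol; this step is among those counted and lies inside that span. With a further step of this class in hand, the class's rule gives its reaction energy at B3LYP-D3(BJ)/def2-TZVP as the one at B3LYP-D3(BJ)/def2-SVP plus 8.8 kcal/mol; the margin is 1.3 kcal/mol, as far as that span reaches from the median; that margin is on the change of level alone. This step by the rule: -45.5 kcal/mol plus 8.8 kcal/mol comes to -36.7 kcal/mol; the calculation at B3LYP-D3(BJ)/def2-TZVP has -36.4 kcal/mol, 0.3 kcal/mol away, inside the margin. On the same geometries the more reliable ωB97M-V/def2-TZVP gives this step a reaction energy of -47.7 kcal/mol.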